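`CCC(=O)C(C)(C)[C:2]#[CH:7].C[S:8][OH:3]>>CCC(=O)C(C)(C)/[CH:2]=[CH:7]/[S@:8](C)=[O:3]`

`CC(C)(c1ncco1)[C:2]#[CH:7].C[S:8][OH:3]>>CC(C)(c1ncco1)/[CH:2]=[CH:7]/[S@@:8](C)=[O:3]`

Taken from left to right as drawn, the one reaction is a syn addition of a sulfenic acid to an alkyne over five centres, giving the vinyl sulfoxide and so is the other.

Both members share the alkyne end and the sulfenic acid. On the left-hand side of each stand two molecules: a terminal alkyne, with C2 triple-bonded to C7 and C2 attached to a carbon that bears two methyl groups, and a sulfenic acid, in which S8 carries a methyl group and is bonded to O3, and O3 carries H3. On the right-hand side stands one molecule, a vinyl sulfoxide. Two bonds form and one breaks: C2-H3 forms, C7-S8 forms, and O3-H3 breaks. C2-C7 drops to a double bond, and the sulfur-oxygen bond is drawn double on the right-hand side. The one group that is changed sits on the carbon with the two methyl groups. In the propanoyl member that group is an open chain, joined through its carbonyl carbon; in the oxazol-2-yl member it is a five-membered ring with one nitrogen and one oxygen, joined through the ring carbon between them. On both sides of each reaction the group stands further off: one carbon lies between it and C2.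

A difference of 1.0 kcal/mol or less is too close to call; above that, the lower reaction energy is the more negative or less positive one; for both members the reaction energy is taken between the separate, relaxed molecules of the two sides, right-hand side less left-hand side; neither kind of energy has structures of its own: structures and harmonic frequencies are those of B3LYP-D3(BJ)/def2-SVP; the four reaction energies are computed at B3LYP-D3(BJ)/def2-SVP for the gas phase; each free energy is that of ideal gases at 1 atm and 298.15 K; a product that is one molecule has less free motion than the two reactants had, and only the free energy counts that loss of entropy.

The propanoyl member's reaction energy in electronic energy amounts to -25.5 kcal/mol, the oxazol-2-yl member's to -27.6 kcal/mol; the difference comes to 2.1 kcal/mol, and the lower value belongs to the oxazol-2-yl member.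

The propanoyl member has a reaction energy of -10.6 kcal/mol in free energy, the oxazol-2-yl member one of -13.0 kcal/mol; the difference comes to 2.4 kcal/mol, and the lower value belongs to the oxazol-2-yl member.

The oxazol-2-yl member's reaction energy less the propanoyl member's equals the energy of an exchange on paper, in which the oxazol-2-yl member's reaction runs forwards and the propanoyl member's backwards.

As the kind of energy changes, the propanoyl member's reaction energy shifts by +14.9 kcal/mol, the oxazol-2-yl member's by +14.6 kcal/mol; the difference was -2.1 kcal/mol and becomes -2.4 kcal/mol: a change of 0.3 kcal/mol.

For 217 pairs from 172 reactions of the class, one reaction energy shifts by 14.9 kcal/mol and a pair's difference by 0.4 kcal/mol (median sizes); in eight pairs out of ten the difference changes by 0.8 kcal/mol at most; for the 144 pairs that can be ranked in electronic energy, the ranking in free energy is the same in 135, reversed in none and too close to call in 9; this pair was itself counted.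

Given a further pair from this class, the difference in free energy can be put equal to the one in electronic energy, a rule that is off by 0.8 kcal/mol or less eight times out of ten; of the 144 ranked pairs the ranking survives in 135; for a single reaction energy the median shift is 14.9 kcal/mol, two times the difference's 0.4 kcal/mol or more; whether the harmonic treatment is right in itself, these counts do not say.

This pair's own difference changes by 0.3 kcal/mol between the two settings, within the rule's 0.8 kcal/mol; the oxazol-2-yl member stays the lower member, in electronic energy and in free energy.

How often such an estimate holds was counted on some computed cases of the class; for further cases it may hold less often.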